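The reactant `C[c:4]1[n:7][c:5](N)[c:2](O)[n:3]1C` is a five-membered ring holding two nitrogen atoms, N3 and N7, and three carbon atoms, C2, C4 and C5. Every ring position but N7 carries a group. C4 bears a methyl group and sits between N3 and N7. N3 bears a methyl group of its own. C5 bears an amino group and C2 a hydroxy group, and these two carbon atoms are joined to each other. The product `C/[N:3]=[C:2](\O)[C:5]1(N)[N:7]=[C:4]1C` keeps all of these groups on their atoms but has a three-membered ring made of C4, N7 and C5. The labelled reaction is `C[c:4]1[n:7][c:5](N)[c:2](O)[n:3]1C>>C[C:4]1=[N:7][C:5]1(N)/[C:2](O)=[N:3]/C`.

Two changes can be read off the drawings. The bond N3-C4 breaks, which opens the five-membered ring. The bond C5-C4 forms, which closes the small ring. As drawn, C4-N7 is a double bond in the product, and C2 stands outside the small ring, doubly bonded to N3 and still carrying its hydroxy group. No bond to hydrogen takes part. The reacting atoms form a ring of four atoms at the transition state.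

From the structures alone, the forecaster reasoned that the step would be costly, since the delocalised five-membered ring would be given up for a small ring with a double bond inside it. The forecaster expected the amino group on C5 to lose its conjugation with the ring, which it thought would add to the cost. The forecaster therefore expected a product high in energy and a late transition state. It reasoned that C4 would have to swing inward to reach C5, so that the ring would have to open at N3-C4 before the new bond could close. A single passage over one transition state, with no resting place on the way, was what the forecaster expected.

Following the path calls for two conventions. On the energies, the level is B3LYP-D3(BJ)/def2-SVP in the gas phase and the energies are given in electronic energy, unless something else is named; a barrier is counted from the minimum at the reactant end of the path. On the bonds, by bond order is meant the Wiberg bond order in the IAO basis.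

The place to begin is the start of the stretch, with an eye on the two distances from C4, one to N3 and one to C5. There, 1% into the stretch of the path in which the bonds change, the electronic energy at B3LYP-D3(BJ)/def2-SVP in the gas phase stands at 21.8 kcal/mol above the minimum at the reactant end of the path; C5-C4 is 2.17 Å long (bond order 0.06), N3-C4 is 1.51 Å long (1.06).

What to look at next is the top of the profile. The calculation finds a 92.5 kcal/mol barrier in electronic energy above the minimum at the reactant end of the path at B3LYP-D3(BJ)/def2-SVP in the gas phase, and beside it stands a 93.1 kcal/mol barrier in electronic energy above the minimum at the reactant end of the path at ωB97M-V/def2-TZVP//B3LYP-D3(BJ)/def2-SVP in the gas phase. As to the height, the blind forecast of 78.0 kcal/mol for the barrier in electronic energy above the minimum at the reactant end of the path at B3LYP-D3(BJ)/def2-SVP in the gas phase was 14.5 kcal/mol too low.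

Where on the path does this summit lie? The transition state comes at 67% of the stretch of the path in which the bonds change. The blind forecast that the transition state would be late does not hold: judged by how far the bond changes have come, the transition state is central.

Beyond the summit the same two distances from C4 are worth reading again. At this stage, 76% into the stretch of the path in which the bonds change, the electronic energy at B3LYP-D3(BJ)/def2-SVP in the gas phase stands at 88.9 kcal/mol above the minimum at the reactant end of the path; C5-C4 is 1.85 Å long (bond order 0.54), N3-C4 is 2.31 Å long (0.16).

Do the two bonds change together or one after the other? For the breaking bond, N3-C4 is half changed at 31% of the stretch of the path in which the bonds change, and for the forming bond, C5-C4 is half changed at 74% of that stretch. On the sequence: the blind forecast that N3-C4 would change before C5-C4 along the path holds: along the path N3-C4 changes before C5-C4.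

There remains the shape of the profile, where the forecast that the path would run in one stage holds: the path has a single stage.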